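`C/[N:8]=[C:5](\C)[O:6][C:2](=O)c1ccc(Br)cc1`

The bond to make is N8-C2 and the bond to break is O6-C2, as drawn in `C/[N:8]=[C:5](\C)[O:6][C:2](=O)c1ccc(Br)cc1>>C[N:8]([C:5](C)=[O:6])[C:2](=O)c1ccc(Br)cc1`. The step drawn here, read from left to right, is a Mumm rearrangement. The reactant is an open chain apart from its benzene ring. N8 carries a methyl group and is double-bonded to C5. C5 carries a second methyl group and O6, and the two methyl groups are drawn on the same side of that double bond. O6 links C5 to C2, the carbonyl carbon of a benzoyl group with bromine para on its ring. In the step, C2 passes from O6 to N8. C5-O6 rises to a double bond, and C5-N8 drops to a single bond. The product is an imide: N8 now carries three carbons, namely its methyl carbon, C5 and C2. C5, with its methyl group and O6, makes up an acetyl group on N8, and the benzoyl group stands beside it on the same nitrogen. The level is B3LYP-D3(BJ)/def2-SVP throughout, and the kind of energy is electronic; barriers are heights above the reactant at its lowest located minimum; the geometries are those optimised in the gas phase, and a solvent model enters by single-point energies on them. This step's barrier stands at 19.1 kcal/mol in a conductor-like polarizable continuum model of acetonitrile and at 18.6 kcal/mol in the SMD (solvation model based on density) continuum model of acetonitrile, a shift of -0.5 kcal/mol with the change of model. Looking at all 155 counted steps of this class, the barrier shifts by a median of -0.5 kcal/mol, in eight of ten steps by -0.8 kcal/mol to -0.3 kcal/mol; this step, itself counted, lies within that span. If a further step of this class is in question, take 0.5 kcal/mol off the value in the conductor-like model of acetonitrile, and the result estimates that step's barrier in the SMD model of acetonitrile; that estimate has a margin of 0.3 kcal/mol, the farthest that the span runs from its median; the margin is as wide as the shift scatters in the class and says nothing of a model's accuracy; the margin of this class is larger than half of its median shift (0.3 kcal/mol against 0.5 kcal/mol): in eight of ten counted steps the barrier shifts the same way, by -0.8 kcal/mol at one end and -0.3 kcal/mol at the other. Put to this step, the rule gives 19.1 kcal/mol less 0.5 kcal/mol, or 18.6 kcal/mol: to the tenth the barrier computed in the SMD model of acetonitrile; had nothing been taken off, 0.5 kcal/mol would lie between the two.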